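I begin with the ylide as drawn, `CC/[CH:6]=[N+:7](/C)[CH2-:5]`. C6 carries an ethyl group and one hydrogen. N7 carries a methyl group and the plus charge. C5 is a bare methylene with the minus charge. Now the alkene, `C[C:8](C(F)(F)F)=[CH2:4]`. C8 carries a methyl group and a trifluoromethyl group, and C4 is a plain methylene end. So the substituted ends are C6 on the ylide and C8 on the alkene.

Two new bonds must close a ring of five atoms, and I see two ways to pair the ends. One way joins the substituted carbons: `CC/[CH:6]=[N+:7](/C)[CH2-:5].C[C:8](C(F)(F)F)=[CH2:4]>>CC[C@@H:6]1[N:7](C)[CH2:5][CH2:4][C@:8]1(C)C(F)(F)F`. Here C6-C8 forms and C5-C4 forms. The other way keeps them apart: `CC/[CH:6]=[N+:7](/C)[CH2-:5].C[C:8](C(F)(F)F)=[CH2:4]>>CC[C@H:6]1[N:7](C)[CH2:5][C@@:8](C)(C(F)(F)F)[CH2:4]1`. Here C6-C4 forms and C5-C8 forms. In every case C6-N7 and C4-C8 drop to single bonds. Each pairing comes in an endo and an exo form, with methyl as the reference group on the alkene. That gives me four paths: endo substituted carbons bonded, endo substituted carbons apart, exo substituted carbons apart, exo substituted carbons bonded.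

What should sort them? The forecaster reasoned that the choice of pairing should weigh more than endo or exo. The forecaster argued that the pull of the trifluoromethyl group on electron density would make C4 the more electrophilic terminus. It reasoned that C6-C8 would join a tertiary centre to a quaternary centre in one step and should cost considerably more. The forecaster thought that the trifluoromethyl group would only add repulsion in the endo arrangement. Within each pairing the exo form should then have the slightly lower barrier. The forecaster expected that the barriers would rise from the exo substituted carbons apart path through the endo substituted carbons apart path and the exo substituted carbons bonded path to the endo substituted carbons bonded path.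

What follows is electronic energy at ωB97M-V/def2-TZVP on geometries from B3LYP-D3(BJ)/def2-SVP in the gas phase, with each barrier counted from the separated molecules, wherever nothing else is named. On the four barriers, the blind forecast that the barriers would rise in the order the exo substituted carbons apart path, the endo substituted carbons apart path, the exo substituted carbons bonded path and the endo substituted carbons bonded path holds as far as the calculation tells them apart: in rising order of the barrier in electronic energy above the separated molecules at ωB97M-V/def2-TZVP//B3LYP-D3(BJ)/def2-SVP in the gas phase: the exo substituted carbons apart path, -2.2 kcal/mol, and the exo substituted carbons bonded path, -1.5 kcal/mol, and the endo substituted carbons apart path, -1.4 kcal/mol, about the same; the endo substituted carbons bonded path, 0.4 kcal/mol.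

I now set two exo paths side by side. The barrier in electronic energy above the separated molecules at ωB97M-V/def2-TZVP//B3LYP-D3(BJ)/def2-SVP in the gas phase of the exo substituted carbons apart path and that of the exo substituted carbons bonded path lie 0.7 kcal/mol apart, which counts as about the same. The exo substituted carbons apart path and the exo substituted carbons bonded path lie too close to name a winner. The two apart paths come next. The barrier in electronic energy above the separated molecules at ωB97M-V/def2-TZVP//B3LYP-D3(BJ)/def2-SVP in the gas phase of the exo substituted carbons apart path and that of the endo substituted carbons apart path lie 0.8 kcal/mol apart, which counts as about the same. Now the exo apart path beside the endo bonded path. The barrier in electronic energy above the separated molecules at ωB97M-V/def2-TZVP//B3LYP-D3(BJ)/def2-SVP in the gas phase of the exo substituted carbons apart path lies 2.6 kcal/mol below that of the endo substituted carbons bonded path. Across all four I note a range of 2.6 kcal/mol between the lowest and the highest value of the barrier in electronic energy above the separated molecules at ωB97M-V/def2-TZVP//B3LYP-D3(BJ)/def2-SVP in the gas phase in the series.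

Now I look inside the transition states. Bond orders are Wiberg bond orders in the IAO basis, at B3LYP-D3(BJ)/def2-SVP. The transition state is early in all four paths.

I take the bonded pairing, endo form. C6-C8 at the transition state of the endo substituted carbons bonded path, 2.64 Å, is longer than C5-C4, 2.41 Å, and the two forming bonds have made 22% of their change in bond order on average at the transition state of the endo substituted carbons bonded path. Then its exo form: C6-C8 at the transition state of the exo substituted carbons bonded path, 2.65 Å, is longer than C5-C4, 2.44 Å, and the two forming bonds have made 20% of their change in bond order on average at the transition state of the exo substituted carbons bonded path. For these two I also note a synchronicity of 0.84 at the transition state of the endo substituted carbons bonded path, beside a synchronicity of 0.83 at the transition state of the exo substituted carbons bonded path.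

I move to the apart pairing, endo form. C5-C8 at the transition state of the endo substituted carbons apart path, 2.60 Å, is longer than C6-C4, 2.52 Å, and C6-C4 and C5-C8 are about equally far along at the transition state of the endo substituted carbons apart path. The two forming bonds have made 17% of their change in bond order on average at the transition state of the endo substituted carbons apart path, with a synchronicity of 0.92 at the transition state of the endo substituted carbons apart path. Then its exo form: C5-C8 at the transition state of the exo substituted carbons apart path, 2.64 Å, is longer than C6-C4, 2.50 Å, and C6-C4 and C5-C8 are about equally far along at the transition state of the exo substituted carbons apart path. The two forming bonds have made 16% of their change in bond order on average at the transition state of the exo substituted carbons apart path, with a synchronicity of 0.88 at the transition state of the exo substituted carbons apart path.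

One question remains: what do the finished rings come to?

In rising order of the reaction energy in electronic energy between the separate, relaxed molecules of the two sides at ωB97M-V/def2-TZVP//B3LYP-D3(BJ)/def2-SVP in the gas phase: the exo substituted carbons apart path, -74.9 kcal/mol, and the endo substituted carbons apart path, -74.3 kcal/mol, about the same; the exo substituted carbons bonded path, -71.2 kcal/mol; the endo substituted carbons bonded path, -69.5 kcal/mol.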